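`C[S@@:7](=[O:2])[C@:6](C)(C=O)[CH3:8]`

Groups at the reacting atoms, as drawn: S7 carries a methyl group and O2 and is bonded to C6, and C6 holds a formyl group, a methyl group and C8, a methyl carbon with H8 among its three hydrogens: `C[S@@:7](=[O:2])[C@:6](C)(C=O)[CH3:8]>>C[S:7][OH:2].C[C:6](C=O)=[CH2:8]`. The step drawn here, read from left to right, is a sulfoxide syn elimination. Left side: one molecule, the sulfoxide `C[S@@](=O)C(C)(C)C=O`. Right side: two molecules, methanesulfenic acid `C[S:7][OH:2]` and methacrolein `[CH2:8]=[C:6](C)C=O`. H8 passes from C8 to O2: H8-O2 is the new bond, and H8-C8 is lost. C6-S7 breaks, which separates the two product molecules. In the acid, S7 keeps its methyl group and is singly bonded to O2, which carries the former H8; the sulfur-oxygen link is drawn double in the sulfoxide. In methacrolein, C8-C6 rises to a double bond, C8 has two hydrogens, and C6 carries the formyl group and the methyl group. The geometries come from B3LYP-D3(BJ)/def2-SVP and stay the same at both levels; each reaction energy is taken between the separate, relaxed molecules of the two sides; the comparison is of electronic energies in the gas phase. The reaction energy of this step is 0.5 kcal/mol at B3LYP/def2-SVP, 8.5 kcal/mol at B3LYP-D3(BJ)/def2-SVP; that is a shift of +8.0 kcal/mol. For this class (87 counted steps), the median shift is +7.5 kcal/mol, with eight of ten between +6.2 kcal/mol and +11.4 kcal/mol; among those counted, this step lies inside that span. For a further step of this class, add 7.5 kcal/mol to its reaction energy at B3LYP/def2-SVP to estimate the one at B3LYP-D3(BJ)/def2-SVP, usually to within 3.9 kcal/mol (how far that span reaches from its median); that margin is on the change of level alone. Worked on this step, 0.5 kcal/mol plus 7.5 kcal/mol makes 8.0 kcal/mol; the value computed at B3LYP-D3(BJ)/def2-SVP is 8.5 kcal/mol, 0.5 kcal/mol away, inside the margin.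

How often such an estimate holds was counted on some computed cases of the class; for further cases it may hold less often.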